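`C[N:7](N)[CH2:2][CH:9](N)[OH:4]`

A methyl group and an amino group sit on N7, an amino group and one hydrogen on C9, two hydrogens on C2 and one on O4, in the step `C[N:7](N)[CH2:2][CH:9](N)[OH:4]>>C[N:7](N)[CH:9](N)[CH2:2][OH:4]`. A carbon-nitrogen bond forms, a carbon-oxygen bond forms, a carbon-nitrogen bond breaks and a carbon-oxygen bond breaks: this pattern the step shares with the other members of its class, steps that start from one molecule, all from two public data sets, all recomputed alike. The sorting looks at the changing bonds and at which of them share an atom, at nothing beyond in the molecule; the members hold up to 10 non-hydrogen atoms.

What is the reactant? It is an open chain with no ring and no formal charge, running from N7 through the methylene carbon C2 to C9 and ending in the hydroxyl oxygen O4. N7 has three non-hydrogen neighbours: the methyl carbon, the amino nitrogen and C2. C9 holds two heteroatoms, O4 and its amino nitrogen, on one carbon; C2 holds one, N7.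

Which bonds change? Four, all among N7, C2, C9 and O4. C2-N7 breaks and C9-O4 breaks, while C9-N7 forms and C2-O4 forms. At the saddle point these reacting atoms form a ring of four atoms.

What is new in the product? C9 now bears N7 beside its amino group, so both its heteroatoms are nitrogen. C2 now bears O4 as a hydroxyl group.

Gas phase, electronic energies, barriers from the minimum at the reactant end of the path; the geometries come from B3LYP-D3(BJ)/def2-SVP.

-0.5 kcal/mol: by so much this step's barrier moves from B3LYP/def2-SVP, 82.6 kcal/mol, to B3LYP-D3(BJ)/def2-SVP, 82.1 kcal/mol. Over 107 steps of the class, computed alike, that change has a median of -0.2 kcal/mol; its middle eight tenths run from -0.8 kcal/mol to +0.3 kcal/mol: this step lies inside that span. The class's median move is small, -0.2 kcal/mol, so it is the allowance that counts; the barrier at B3LYP-D3(BJ)/def2-SVP of a next step computed alike is estimated by its barrier at B3LYP/def2-SVP with the class's median added, give or take 0.6 kcal/mol: eight of ten or more of the counted steps lay inside. Left as it stands, this step's 82.6 kcal/mol at B3LYP/def2-SVP lies 0.5 kcal/mol from its barrier at B3LYP-D3(BJ)/def2-SVP; the sum with the median, 82.4 kcal/mol, is 0.3 kcal/mol off, within the allowance. This step is one of the 107 steps counted.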